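What happens, bond by bond, in the step `COC(=O)C[C:2]#[N+:6][S-:7].CCN(C)[C:1]#[N:3]>>CCN(C)[c:1]1[s:7][n:6][c:2](CC(=O)OC)[n:3]1`, in which partner A is `COC(=O)C[C:2]#[N+:6][S-:7]`, which bears C2, N6 and S7, and partner B is `CCN(C)[C:1]#[N:3]`, which bears C1 and N3?

Start with the frontier orbitals. Partner A has the HOMO of partner A at -5.8 eV at B3LYP-D3(BJ)/def2-SVP and the LUMO of partner A at -0.6 eV at B3LYP-D3(BJ)/def2-SVP. Partner B has the HOMO of partner B at -6.6 eV at B3LYP-D3(BJ)/def2-SVP and the LUMO of partner B at 1.0 eV at B3LYP-D3(BJ)/def2-SVP. Which pairing of a filled with an empty orbital has the narrower gap? The gap from the HOMO of partner A to the LUMO of partner B at B3LYP-D3(BJ)/def2-SVP, 6.8 eV, is larger than the gap from the HOMO of partner B to the LUMO of partner A at B3LYP-D3(BJ)/def2-SVP, 6.0 eV.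

As drawn, from left to right, this step is a 1,3-dipolar cycloaddition of a nitrile sulfide to a cyano group.

The drawing fixes the bond changes. Two bonds form: C2-N3 and S7-C1. The product contains a five-membered ring made of one sulfur, two nitrogens and two carbons. No bond breaks as drawn, and C2-N6 and N3-C1 both stay in the ring. C2 carries a methylene group that leads to the ester group, while C1 carries an amino nitrogen with one methyl and one ethyl group. How far has each new bond come at the saddle point, and where on the path does that point lie?

The optimised saddle point, with a single imaginary frequency of 328i cm-1, has C2-N3 at 2.07 Å and S7-C1 at 2.81 Å at the transition state. Charges are IAO charges and bond orders are Wiberg bond orders in the IAO basis, at B3LYP-D3(BJ)/def2-SVP. In these terms the new bonds appear as C2-N3 with a bond order of 0.27 at the transition state and S7-C1 with a bond order of 0.19, and the old multiple bonds as C2-N6 with a bond order of 2.25 and N3-C1 with a bond order of 2.45. C2-N3 has made 22% of its change in bond order, and S7-C1 has made 18% of its change in bond order. C2-N3 and S7-C1 are about equally far along at the transition state. The transition state is early, and the path runs in one stage.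

Does either partner hand electrons to the other by this point? The calculation places a net charge of 0.01 e on partner A at the transition state and a net charge of -0.01 e on partner B at the transition state.

What does it cost to bend each partner into shape? For the energies, the level is ωB97M-V/def2-TZVP//B3LYP-D3(BJ)/def2-SVP in the gas phase, the energies are given in electronic energy with zero-point energy and a barrier is counted from the separated molecules, unless something else is named. The electronic distortion energy of partner B at B3LYP-D3(BJ)/def2-SVP in the gas phase, 6.2 kcal/mol, is smaller than that of partner A, 13.7 kcal/mol. Set against this cost is an electronic interaction energy of -19.9 kcal/mol between the two distorted partners at the transition state at B3LYP-D3(BJ)/def2-SVP in the gas phase.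

How high is the climb? The step has a barrier of 4.8 kcal/mol at ωB97M-V/def2-TZVP//B3LYP-D3(BJ)/def2-SVP in the gas phase, in electronic energy with zero-point energy, above the separated molecules.

Where does it end? The product side lies at a reaction energy of -65.0 kcal/mol at ωB97M-V/def2-TZVP//B3LYP-D3(BJ)/def2-SVP in the gas phase, in electronic energy with zero-point energy, between the separate, relaxed molecules of the two sides.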